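`N#CC[C@H:6]1[CH:8]=[CH:9][CH2:5][O:2][S@@:1]1=O>>N#CC/[CH:6]=[CH:8]/[CH:9]=[CH2:5].O=[S:1]=[O:2]`

`COC[C@@H:6]1[CH:8]=[CH:9][CH2:5][O:2][S@:1]1=O>>COC/[CH:6]=[CH:8]/[CH:9]=[CH2:5].O=[S:1]=[O:2]`

One class holds both reactions shown: taken from left to right as drawn, either one is a retro-hetero-Diels-Alder loss of sulfur dioxide from a sultine to a diene.

The single change between the two structures is the group on C6: a cyanomethyl group in the cyanomethyl member, a methoxymethyl group in the methoxymethyl member. On the left-hand side of each reaction stands one molecule, a six-membered ring of S1, O2, C5, C9, C8 and C6, in which S1 also carries a doubly bonded oxygen outside the ring and C8 and C9 share a double bond. On the right-hand side stand two molecules: an open-chain diene, with its carbon atoms in the sequence C6, C8, C9, C5, and sulfur dioxide, made up of S1, O2 and the oxygen already on S1. In both members, C6-S1 breaks and C5-O2 breaks. C6-C8 rises to a double bond, C9-C5 rises to a double bond and O2-S1 rises to a double bond, while C8-C9 drops to a single bond. The varied group is bonded to C6 on both sides, so it sits on an atom whose bonds change: in the ring, C6 joins it to S1 and C8; in the diene, C6 is the chain end opposite C5.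

At neither level is a structure relaxed again: reactants and products stand as optimised at B3LYP-D3(BJ)/def2-SVP; a difference of 1.0 kcal/mol or less is too close to call; above that, the lower reaction energy is the more negative or less positive one; the four reaction energies are electronic energies, computed for the gas phase; either member's reaction energy is a difference between the separate, relaxed molecules of the two sides: right-hand side less left-hand side.

The cyanomethyl member has a reaction energy of 13.3 kcal/mol at B3LYP-D3(BJ)/def2-SVP, the methoxymethyl member one of 15.2 kcal/mol; the difference comes to 1.9 kcal/mol, and the lower value belongs to the cyanomethyl member.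

At B3LYP-D3(BJ)/def2-TZVP the reaction energy of the cyanomethyl member is 2.3 kcal/mol and that of the methoxymethyl member 3.9 kcal/mol: a difference of 1.6 kcal/mol, and the cyanomethyl member lies lower.

On paper, the methoxymethyl member's reaction forwards and the cyanomethyl member's backwards add up to an exchange, whose energy is the methoxymethyl member's reaction energy less the cyanomethyl member's.

The step from B3LYP-D3(BJ)/def2-SVP to B3LYP-D3(BJ)/def2-TZVP changes the reaction energy of the cyanomethyl member by -11.0 kcal/mol and that of the methoxymethyl member by -11.3 kcal/mol; the difference was +1.9 kcal/mol and becomes +1.6 kcal/mol: a change of 0.3 kcal/mol.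

For 240 pairs from 221 reactions of the class, this change of level shifts a reaction energy by 10.9 kcal/mol and the difference within a pair by 0.2 kcal/mol, median sizes; in eight pairs out of ten the difference changes by at most 0.6 kcal/mol; for the 132 pairs that can be ranked at B3LYP-D3(BJ)/def2-SVP, the ranking at B3LYP-D3(BJ)/def2-TZVP is the same in 117, reversed in none and too close to call in 15; this pair is part of that count.

In the case of one more pair from this class, carry the difference at B3LYP-D3(BJ)/def2-SVP over unchanged; eight times out of ten the difference at B3LYP-D3(BJ)/def2-TZVP lies within 0.6 kcal/mol of that; the ranking is kept in 117 of 132 ranked pairs; for a single reaction energy the median shift is 10.9 kcal/mol, two times the difference's 0.2 kcal/mol or more; the 0.6 kcal/mol reflects how the differences scatter, not how accurate either level is.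

Carried over unchanged, this pair's difference would be off by 0.3 kcal/mol, within the 0.6 kcal/mol allowed; at B3LYP-D3(BJ)/def2-SVP as at B3LYP-D3(BJ)/def2-TZVP, the lower reaction energy belongs to the cyanomethyl member.

How often such an estimate holds was counted on some computed cases of the class; for further cases it may hold less often.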